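I start with what is drawn. The reactant is `CNC(=O)/[CH:4]=[CH:3]/[O:8][CH2:5]/[CH:1]=[CH:7]\C`. On C4 sits a secondary amide group, joined through its carbonyl carbon. C4 is double-bonded to C3, and C3 carries the ether oxygen O8. O8 is tied to the methylene carbon C5. C5 leads on to C1, and C1 is double-bonded to C7. C7 bears a methyl group. That gives me a chain of six atoms: C4, C3, O8, C5, C1, C7.

The product is `CNC(=O)[C@H:4]([C@@H:7](C)[CH:1]=[CH2:5])[CH:3]=[O:8]`. I compare the two drawings. C4-C7 forms. O8-C5 breaks. C3-O8 rises to a double bond, and this gives the aldehyde. C5-C1 rises to a double bond, and this gives the terminal vinyl group. C4-C3 drops to a single bond. C1-C7 drops to a single bond. At the transition state the reacting atoms form a ring of six atoms, in a boat shape, with the amide carbonyl group s-cis to the reacting C4-C3 double bond.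

What would one expect from this alone? The forecaster reasoned that the electrons would move around the ring in one pericyclic motion, so that no intermediate should appear and the profile should be smooth. The forecaster thought the amide on C4 would stabilise developing negative character at the oxygen end and partial radical or anionic character at C4. It reasoned that this should let the carbon-oxygen bond lengthen before the new carbon-carbon bond shortens. The forecaster pictured the saddle point midway along the path. The forecaster argued that the methyl group on C7 would add to the barrier. It thought the boat arrangement would cost eclipsing between the vinyl and allyl fragments, and that the s-cis amide would add some eclipsing cost as well.

Now I walk the path. I settle my conventions before any number: the level is B3LYP-D3(BJ)/def2-SVP in the gas phase and the energies are given in electronic energy, unless something else is named; a barrier is counted from the minimum at the reactant end of the path. One more convention for the bonds: by bond order is meant the Wiberg bond order in the IAO basis, by charge the IAO charge.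

I look at the start of the stretch and ask where C4 and C7 stand, and how long the ether bond is there. In the calculation, 3% into the stretch of the path in which the bonds change, the electronic energy at B3LYP-D3(BJ)/def2-SVP in the gas phase stands at 18.1 kcal/mol above the minimum at the reactant end of the path; C4-C7 is 2.77 Å long (bond order 0.02), O8-C5 is 1.55 Å long (0.82).

Next I want the top. Where does it lie? The transition state comes at 38% of the stretch of the path in which the bonds change. On its position, the blind forecast that the transition state would be central holds: judged by how far the bond changes have come, the transition state is central.

How high is it? The path's own top comes out as a barrier of 31.4 kcal/mol in electronic energy above the minimum at the reactant end of the path at B3LYP-D3(BJ)/def2-SVP in the gas phase. A single-point energy on the same geometry gives a barrier of 37.7 kcal/mol in electronic energy above the minimum at the reactant end of the path at ωB97M-V/def2-TZVP//B3LYP-D3(BJ)/def2-SVP in the gas phase. The blind forecast of 30.0 kcal/mol for the barrier in electronic energy above the minimum at the reactant end of the path at B3LYP-D3(BJ)/def2-SVP in the gas phase was 1.4 kcal/mol too low, which counts as a hit.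

Now the two sigma bonds. Which of them moves when? For the ether bond, O8-C5 is half changed at 30% of the stretch of the path in which the bonds change. For the new bond, C4-C7 is half changed at 59% of that stretch. As to the sequence: the blind forecast that O8-C5 would change before C4-C7 along the path holds: along the path O8-C5 changes before C4-C7.

I go on to the product end and look at the same two distances again. There, 99% into the stretch of the path in which the bonds change, the electronic energy at B3LYP-D3(BJ)/def2-SVP in the gas phase stands at 3.5 kcal/mol above the minimum at the reactant end of the path; C4-C7 is 1.66 Å long (bond order 0.89), O8-C5 is 2.56 Å long (0.02).

What remains is the shape of the whole profile, and here the blind forecast that the path would run in one stage holds: along the path the bonds change in one stage.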